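Read off `c1cc(Cl)c(N2CC[N:8]([C@@H]3[C@@H](O)CS(C3)(=O)=O)CC2)cc1.[CH3:6][Br:4]>>O=S1(C[C@@H]([C@H](C1)O)[N+:8]1(CCN(c2c(Cl)cccc2)CC1)[CH3:6])=O.[Br-:4]`, N8 bears three carbon substituents: two ring methylene groups and one ring carbon of the cyclic sulfone. That ring carbon stands next to the carbon bearing the hydroxyl group. The other nitrogen of the ring holding those methylene groups carries a phenyl ring with chlorine next to the point of attachment. C6 bears three hydrogens and Br4. Between the two sides of the drawing, N8-C6 forms and C6-Br4 breaks; in the product N8 bears a formal positive charge and Br4 stands as bromide. The drawing shows a displacement of halide from an alkyl halide by a tertiary amine. How high does the saddle point stand above the reactants, and how does that height depend on the kind of energy and on where the count begins? As for the energies, numbers mean gas-phase electronic energy, measured from the separate molecules, unless noted. Both geometries and energies come from a neural network potential, OrbMol v2. For the step as drawn the calculation shows a barrier of 26.1 kcal/mol in electronic energy above the separated molecules. The next kind of energy here is free energy with low modes treated after Grimme. That treatment places each vibration between an oscillator and a free rotor, closer to the rotor the softer the vibration. The barrier counted from the isolated molecules climbs by 13.7 kcal/mol once free energy (1 atm, 298 K, low modes treated after Grimme) replaces electronic energy. The step then has a barrier of 39.8 kcal/mol in free energy above the isolated molecules. Two partners offer a second zero beside the separate molecules. The electronic barrier is 7.4 kcal/mol higher from the partners' complex than from the separate molecules. That count yields a barrier of 33.5 kcal/mol in electronic energy above the two partners' complex. Beside it stands a barrier of 35.2 kcal/mol in free energy above the partners' complex. The barrier rests on one initial conformer. The potential approximates ωB97M-V with def2-TZVPD.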